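What happens along the path of the step `C=[C:4]1C[C-:7](C)[C:8](=[CH2:6])[N@@H+:9]1C>>C=[C:4]1C[C:7]1(C)[C:8](=[CH2:6])[NH:9]C`, how high is its barrier, and where does its transition state lie?

The answer starts at the reactant end of the path, with `C=[C:4]1C[C-:7](C)[C:8](=[CH2:6])[N@@H+:9]1C` and every bond as drawn. The ring of this molecule has five members. Going round it from the nitrogen, one meets C4, which carries a methylene group outside the ring, then a ring methylene carbon, then C7, which carries a methyl group and the formal negative charge, then C8, which carries the methylene group C6, and so back to N9. That nitrogen holds the formal positive charge, one hydrogen and a methyl group, and it is bonded to both C4 and C8.

The product end of the path is `C=[C:4]1C[C:7]1(C)[C:8](=[CH2:6])[NH:9]C`. The ring of this molecule has three members. It is made up of C4, the ring methylene carbon and C7, and both formal charges are gone from the drawing. Comparing the two drawings, C7-C4 forms and N9-C4 breaks. C4 thus exchanges N9 for C7 as a partner, and its double bond to the outer methylene group stays as drawn. C7 has three carbon neighbours in the reactant and four in the product, while N9 goes from four neighbours to three. N9 stays bonded to C8, so both of these atoms end up outside the new ring, attached to it at C7.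

These drawings leave several questions open. How high is the barrier to this exchange of partners at C4? Where on the path does the transition state lie? At which point of the stretch is each of the two bonds half changed?

For the energies, what follows is electronic energy at B3LYP-D3(BJ)/def2-SVP in the gas phase wherever nothing else is named, with each barrier counted from the minimum at the reactant end of the path. For the bonds, by bond order is meant the Wiberg bond order in the IAO basis, by charge the IAO charge.

On the climb, the atoms to watch are C7 and C4, the pair of the new bond, and N9 and C4, the pair of the bond that breaks. 26% into the stretch of the path in which the bonds change, the electronic energy at B3LYP-D3(BJ)/def2-SVP in the gas phase stands at 20.8 kcal/mol above the minimum at the reactant end of the path; C7-C4 is 2.00 Å long (bond order 0.26), N9-C4 is 1.60 Å long (0.81).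

How high is the top of the path? The calculation gives a 28.3 kcal/mol barrier in electronic energy above the minimum at the reactant end of the path at B3LYP-D3(BJ)/def2-SVP in the gas phase. Beside it stands a 29.5 kcal/mol barrier in electronic energy above the minimum at the reactant end of the path at ωB97M-V/def2-TZVP//B3LYP-D3(BJ)/def2-SVP in the gas phase.

Where does this top lie? The transition state comes at 46% of the stretch of the path in which the bonds change, and judged by how far the bond changes have come, the transition state is central. As for the profile, the path runs in one stage.

Now the two bonds at C4, each taken by itself. C7-C4 is half changed at 45% of the stretch of the path in which the bonds change. N9-C4 is half changed at 51% of that stretch.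

Past the transition state, the same two pairs of atoms are the ones to watch. 99% into the stretch of the path in which the bonds change, the electronic energy at B3LYP-D3(BJ)/def2-SVP in the gas phase stands at 2.6 kcal/mol below the minimum at the reactant end of the path; C7-C4 is 1.56 Å long (bond order 0.91), N9-C4 is 2.32 Å long (0.06). At 99% of that stretch the path is not yet at its end: the energy there lies 19.4 kcal/mol above the minimum at the product end of the path. The step comes out with a -22.0 kcal/mol reaction energy in electronic energy between the minima at the two ends of the path at B3LYP-D3(BJ)/def2-SVP in the gas phase.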